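Look at the reactant `C#C[C:9](N[C:4](C)(C)[CH2:3][OH:7])=[O:8]` and ask what sits around the atoms that will react. C9 is the carbon of an amide carbonyl group: it carries O8 by a double bond, an ethynyl group and the nitrogen. That same nitrogen is bonded to C4, which bears two methyl groups and the methylene carbon C3. C3 carries the hydroxyl oxygen O7, and O7 carries H7. Now set the products beside it: `C#C[C:9]1([OH:8])N[C:4]1(C)C` and `[O:7]=[CH2:3]`. What must change? C4-C9 forms. In the product C4, C9 and the nitrogen make up a ring of three atoms. O8-H7 forms, and the carbonyl oxygen becomes the oxygen of a hydroxyl group. C4-C3 breaks and O7-H7 breaks, and C3 and O7 are found in formaldehyde. C3-O7 rises to a double bond, and C9-O8 drops to a single bond. Count the reacting atoms around: C9, O8, H7, O7, C3, C4. That makes a ring of six atoms at the saddle point.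

What would you expect from the structures alone? A forecaster who saw no number expected a very costly step. The forecaster reasoned that a small ring is created while an amide carbonyl group is given up. It reasoned that the departure of a small stable carbonyl fragment would do little for the electronic barrier. The forecaster thought the methyl groups on C4 and the ethynyl group on C9 would help somewhat. On the geometry, the forecaster argued that the carbonyl oxygen should pull H7 early, and that the alkoxide character built on O7 would then push out the carbon-carbon bond. So it expected H7 to sit roughly between the two oxygens, and it expected C4-C3 to be stretched but only partly broken. By change in bond order, O7-H7 should then be further along than C4-C3.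

Now the saddle point itself. How long are the four bonds there? The calculation gives 1.94 Å for C4-C9 and 1.17 Å for O8-H7 and 2.28 Å for C4-C3 and 1.24 Å for O7-H7 at the transition state. On the bond from oxygen to hydrogen: the forecast of 1.25 Å for O7-H7 was 0.01 Å too long, which counts as a hit. On the carbon-carbon bond: the forecast of 2.05 Å for C4-C3 was 0.23 Å too short.

How far has each bond changed? A word on terms: by bond order is meant the Wiberg bond order in the IAO basis, by charge the IAO charge, at B3LYP-D3(BJ)/def2-SVP on the data set's geometries. For the hydrogen between its two oxygens, O7-H7 and O8-H7 are about equally far along at the transition state. For the two carbon-carbon bonds, C4-C9 has made 45% of its change in bond order at the transition state, and C4-C3 has made 63% of its change in bond order. On the two breaking bonds: the blind forecast that O7-H7 would be further along than C4-C3 at the transition state has the numbers leaning against it: taken with the average that follows, they put C4-C3 ahead, though not by enough on every measure for a firm call. As for where the saddle point stands between the two sides, on average the four forming and breaking bonds stand at 52% of their change in bond order at the transition state, and this is a central transition state.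

Only now do you need energies, and with them a convention: barriers are counted from the reactant as the data set optimised it on its own; unless something else is named they are given in electronic energy, in the gas phase, at B3LYP-D3/TZVP. The saddle point and the energies, at B3LYP-D3/TZVP, come from the RGD1 data set, which assigned the saddle point to this reaction with a trained classifier and reports no path followed from it at a DFT level; ours, on the data set's geometries, are the bond orders and charges, at B3LYP-D3(BJ)/def2-SVP. How high is the climb? The calculation gives a barrier of 78.6 kcal/mol in electronic energy at B3LYP-D3/TZVP in the gas phase (above the reactant as the data set optimised it on its own). On that height: the blind forecast of 58.0 kcal/mol for the barrier in electronic energy at B3LYP-D3/TZVP in the gas phase (above the reactant as the data set optimised it on its own) was 20.6 kcal/mol too low. How do the two sides compare? The calculation gives a 53.3 kcal/mol reaction energy in electronic energy at B3LYP-D3/TZVP in the gas phase (between the molecules of the two sides, each as the data set optimised it on its own). And the way back? For the reverse reaction the calculation gives a reverse barrier of 25.3 kcal/mol in electronic energy at B3LYP-D3/TZVP in the gas phase (above the separate products, each as the data set optimised it on its own).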